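Start at the reactant end of the path, before any bond has started to change: one neutral molecule, and the reaction as drawn is `COC(=O)C[n:2]1[n:3][c:9](C)[o:1][c:7]1=O>>COC(=O)C[N-:2][N+:3]#[C:9]C.O=[C:7]=[O:1]`. The step drawn here, read from left to right, is a loss of carbon dioxide from a 1,3,4-oxadiazol-2(3H)-one to a nitrile imine.

Now the reactant atom by atom, since the labels carry everything that comes next. It is built on a five-membered ring holding two nitrogens, two carbons and one oxygen. Going round: N2, then N3, then C9, then O1, then C7, and C7 is bonded back to N2. Written with localised bonds, N3 and C9 share the one double bond inside the ring.

What sits on these atoms? N2 carries the side chain, a methylene group joined to the carbonyl carbon of a methyl ester. C9 carries a methyl group, so its three neighbours are N3, O1 and the methyl carbon. C7 carries an exocyclic carbonyl oxygen, which has no label, and its other two neighbours are O1 and N2. N3 and O1 carry no group, just their two ring bonds each.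

Two bonds break in this step, and both are ring bonds: C9-O1 breaks and N2-C7 breaks. Cutting both opens the ring and splits the molecule in two. One fragment is C7 with its two oxygens. C7-O1 rises to a double bond, so C7 ends up with a double bond to each oxygen, and that fragment is carbon dioxide.

The other fragment is an open chain holding N2, N3 and C9, with the methyl group still on C9 and the side chain still on N2. C9-N3 is drawn there as a triple bond. N3 has a formal positive charge and N2 a formal negative charge, so the chain is neutral overall. C9 now has two neighbours, the methyl carbon and N3. N2 also has two, N3 and the methylene carbon. The ester group stays untouched at the end of the side chain, with the methylene carbon between its carbonyl carbon and N2.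

Energies are electronic, at B3LYP-D3(BJ)/def2-SVP in the gas phase, counted from the minimum at the reactant end of the path; how far a bond has come means the share made of its change in Wiberg bond order between the path's two ends. 53.3 kcal/mol is the barrier, +39.7 kcal/mol the reaction energy. At the saddle point C9-O1 measures 2.45 Å (bond order 0.11) and N2-C7 measures 1.67 Å (bond order 0.61). There the two breaking bonds have come 68% of their way on the mean; in its class, 44 steps computed alike, the median is 70% and eight of ten lie between 68% and 70%: this step lies at the lower edge of that span, within a point of its end. Cut in two at their median reaction energy, +37.1 kcal/mol, these steps stand so: the less uphill half has its saddle points at a median of 70%, the other half at 70%: within a point of each other: in this class the two halves do not part; this step is of the more uphill half. Beside two other classes computed alike, from the most downhill on, each with its median reaction energy and the median of how far the bonds have come at its saddle points: a Curtius rearrangement, 205 steps: -47.6 kcal/mol, 34%; a Claisen-type [3,3]-sigmatropic rearrangement of an allyl vinyl or allyl aryl ether, sulfide or amine, 2,118 steps: -16.3 kcal/mol, 44%; this step's class, 44 steps: +37.1 kcal/mol, 70%. Over the steps of this step's class the bond in C9-O1's place is the further along at the saddle point in 98 of every 100, the one in N2-C7's place in 0; in 2 the two are level or no call can be made; in this step C9-O1 is the further along. On a next step of this step's class allow for 2 points to either side of the class's median: eight of ten or more of its steps lie within that. At the more reliable ωB97M-V/def2-TZVP the median reaction energy for the Curtius rearrangement would be about -56 kcal/mol in place of -47.6 kcal/mol.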